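`C[C:8](=[O:9])[C-:6](C)[N+:1]#[C:4]c1c(F)c(F)c(F)c(F)c1F`

How high is the barrier of this step, and how far does that number differ from one level of theory to the next?

Start with the groups around the reacting atoms. C4 carries a pentafluorophenyl ring and is triply bonded to N1, which has the formal plus charge. N1 is attached to C6, which has the formal minus charge and a methyl group. Next to C6 stands C8, the carbonyl carbon of an acetyl group, with its double bond to O9. Here is the step as drawn: `C[C:8](=[O:9])[C-:6](C)[N+:1]#[C:4]c1c(F)c(F)c(F)c(F)c1F>>C[c:8]1[o:9][c:4](-c2c(F)c(F)c(F)c(F)c2F)[n:1][c:6]1C`

The step drawn here, read from left to right, is a ring closure of a C-acyl nitrile ylide to an oxazole. The new bond C4-O9 joins the oxygen to the carbon that carries the fluorinated ring. The product is drawn with a five-membered ring of one oxygen, one nitrogen and three carbons.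

The saddle point and the minima on both sides were optimised at B3LYP-D3(BJ)/def2-SVP, and every other level is a single point on those geometries. Three questions are open. How high is the barrier at the geometry's own level? What do the other levels give? How far does each stand from the first value?

Unless something else is named, barriers are counted from the reactant at its lowest located minimum and given in electronic energy, in the gas phase, at B3LYP-D3(BJ)/def2-SVP. For this closure the calculation finds a barrier that comes to 4.4 kcal/mol above the reactant at its lowest located minimum, in electronic energy at B3LYP-D3(BJ)/def2-SVP in the gas phase.

Now the single points. The first yields a barrier that comes to 4.1 kcal/mol above the reactant at its lowest located minimum, in electronic energy at PBE0-D3(BJ)/def2-TZVP//B3LYP-D3(BJ)/def2-SVP in the gas phase. The second brings a barrier that comes to 4.0 kcal/mol above the reactant at its lowest located minimum, in electronic energy at ωB97X-D/def2-SVP//B3LYP-D3(BJ)/def2-SVP in the gas phase. The third, with the same functional as the second and another basis set, brings a barrier that comes to 3.8 kcal/mol above the reactant at its lowest located minimum, in electronic energy at ωB97X-D/6-311+G(d,p)//B3LYP-D3(BJ)/def2-SVP in the gas phase.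

What about the product side? The optimised structures give a reaction energy that comes to -39.0 kcal/mol between the reactant and the product, each at its lowest located minimum, in electronic energy at B3LYP-D3(BJ)/def2-SVP in the gas phase. The first single point yields a reaction energy that comes to -45.0 kcal/mol between the reactant and the product, each at its lowest located minimum, in electronic energy at PBE0-D3(BJ)/def2-TZVP//B3LYP-D3(BJ)/def2-SVP in the gas phase. The second brings a reaction energy that comes to -46.7 kcal/mol between the reactant and the product, each at its lowest located minimum, in electronic energy at ωB97X-D/def2-SVP//B3LYP-D3(BJ)/def2-SVP in the gas phase. The third brings a reaction energy that comes to -44.5 kcal/mol between the reactant and the product, each at its lowest located minimum, in electronic energy at ωB97X-D/6-311+G(d,p)//B3LYP-D3(BJ)/def2-SVP in the gas phase.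

Back to the saddle point, and to the distance of each barrier from the geometry's own level. Take the first single point again: with B3LYP-D3(BJ)/def2-SVP as the reference, PBE0-D3(BJ)/def2-TZVP//B3LYP-D3(BJ)/def2-SVP moves the barrier, counted from the reactant at its lowest located minimum, by no more than 0.3 kcal/mol, in electronic energy in the gas phase: the two values count as about the same. For the second, with B3LYP-D3(BJ)/def2-SVP as the reference, ωB97X-D/def2-SVP//B3LYP-D3(BJ)/def2-SVP moves the barrier, counted from the reactant at its lowest located minimum, by no more than 0.4 kcal/mol, in electronic energy in the gas phase: the two values count as about the same. And for the third, with B3LYP-D3(BJ)/def2-SVP as the reference, ωB97X-D/6-311+G(d,p)//B3LYP-D3(BJ)/def2-SVP moves the barrier, counted from the reactant at its lowest located minimum, by no more than 0.6 kcal/mol, in electronic energy in the gas phase: the two values count as about the same.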